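Let us put both partners on the board and read what sits around the reacting atoms. The alcohol is `CC(C)[CH2:2][OH:3]`. Its carbon C2 carries an isopropyl group, the hydrogen H2 and the oxygen O3, and O3 carries H3. The acid is `O[CH:4]=[O:5]`. Its carbon C4 is doubly bonded to O5 and also bears a hydroxyl group. The products are `O[CH2:4][OH:5]` and `CC(C)[CH:2]=[O:3]`.

Now the bonds. C2-H2 breaks and O3-H3 breaks. C4-H2 forms and O5-H3 forms. C2-O3 rises to a double bond, and C4-O5 drops to a single bond. The reacting atoms C2, H2, C4, O5, H3 and O3 form a ring of six atoms at the transition state.

What would one say with nothing but these drawings? The forecaster reasoned that both hydrogens move in one event around that ring, so the path should be a continuous rise to one saddle. The forecaster thought the hydroxyl group on C4 feeds its lone pair into the carbonyl, so C4 should be a poor taker of H2. The forecaster judged the diol side to be unstable, and it reasoned that the saddle should therefore lie toward the products. The forecaster pictured O3 and O5 as close in the complex, so H3 would only have to slide across. It thought the transfer from carbon to carbon would be the expensive part, so O3-H3 was expected to change before O5-H3. The forecaster argued that the poor acceptor would push the barrier up.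

We walk the path now, and we need two conventions. For bonding, by bond order is meant the Wiberg bond order in the IAO basis. For energies, unless something else is named, an energy here is an electronic energy at B3LYP-D3(BJ)/def2-SVP in the gas phase, and a barrier is counted from the complex of the two partners.

We stop on the reactant side and look at where H2 stands between its two carbons and H3 between its two oxygens: at 26% of the stretch of the path in which the bonds change the electronic energy at B3LYP-D3(BJ)/def2-SVP in the gas phase is 35.4 kcal/mol above the complex of the two partners, with C4-H2 at 1.57 Å (bond order 0.18), O5-H3 at 1.41 Å (0.21), C2-H2 at 1.16 Å (0.75), O3-H3 at 1.01 Å (0.66).

Next we ask how high the top is. The path's own summit amounts to a 48.0 kcal/mol barrier in electronic energy above the complex of the two partners at B3LYP-D3(BJ)/def2-SVP in the gas phase. Beside it, on the same geometries, stands a 50.4 kcal/mol barrier in electronic energy above the complex of the two partners at ωB97M-V/def2-TZVP//B3LYP-D3(BJ)/def2-SVP in the gas phase. On that height, the blind forecast of 44.0 kcal/mol for the barrier in electronic energy above the complex of the two partners at B3LYP-D3(BJ)/def2-SVP in the gas phase came out 4.0 kcal/mol too low.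

Where does this summit sit on the path? The transition state comes at 42% of the stretch of the path in which the bonds change. As for the four bonds to hydrogen, at the transition state, C4-H2, O5-H3, C2-H2 and O3-H3 are about equally far along. Concerning the position, the blind forecast that the transition state would be late does not hold: judged by how far the bond changes have come, the transition state is central.

Past the summit we look at the same four distances again, with an eye on which partner of each hydrogen is now the near one: at 50% of the stretch of the path in which the bonds change the electronic energy at B3LYP-D3(BJ)/def2-SVP in the gas phase is 45.0 kcal/mol above the complex of the two partners, with C4-H2 at 1.19 Å (bond order 0.69), O5-H3 at 1.03 Å (0.64), C2-H2 at 1.52 Å (0.24), O3-H3 at 1.39 Å (0.23).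

How many stages does this walk have? The blind forecast that the path would run in one stage holds: the path has a single stage.

That leaves the sequence of the two bonds to H3, so we ask where each passes its midpoint. In the calculation O3-H3 reaches half of its change at 40% of the stretch of the path in which the bonds change, and O5-H3 reaches half of its change at 39% of that stretch. The blind forecast that O3-H3 would change before O5-H3 along the path stays open: the calculation does not settle it.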